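`c1cc(-c2ccoc2)[n:5][c:4]([N:2]=[N+:8]=[N-:3])c1>>c1cc(-c2ccoc2)[n:5]2[n:3][n:8][n:2][c:4]2c1`

`Clc1ccc(-c2ccc[c:4]([N:2]=[N+:8]=[N-:3])[n:5]2)cc1>>Clc1ccc(-c2ccc[c:4]3[n:2][n:8][n:3][n:5]23)cc1`

Taken from left to right as drawn, each of the two reactions is an azide-tetrazole ring closure.

Common to the 3-furyl member and the 4-chlorophenyl member: a pyridine ring with its nitrogen N5 and, bonded to N5, the ring carbon C4, which carries an azide chain through N2. The chain runs N2, N8, N3, with a formal plus charge on N8 and a formal minus charge on N3. That is the whole left-hand side, one molecule in each member, and the right-hand side is again one molecule, an isomer of it. On the right, N5-N3 stands as a new bond. It closes a five-membered ring of C4, N2, N8, N3 and N5, which shares N5 and C4 with the six-membered ring. The two formal charges of the left-hand side are gone on the right. C4-N2, a single bond on the left, gains double-bond character on the right. The drawing has N5-N3 as its one bond that forms and none that breaks.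

Now the one changed group. The 3-furyl member has a five-membered ring with one oxygen; the 4-chlorophenyl member has a benzene ring with chlorine opposite the point of attachment. Either group sits on the pyridine carbon bonded to N5, on the other side of N5 from C4, on both sides of each reaction: next to an atom whose bonds change.

Two reaction energies within 1.0 kcal/mol of each other are too close to call; otherwise the more negative one is named as the lower; the structures of reactants and products were optimised once, at B3LYP-D3(BJ)/def2-SVP, and both levels use them; a reaction energy is, for both members, the difference between the reactant and the product, each at its lowest located minimum, left-hand side subtracted from right-hand side; what is compared throughout is the electronic reaction energy in the gas phase.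

For the reaction energy at B3LYP-D3(BJ)/def2-SVP the calculation returns 0.0 kcal/mol for the 3-furyl member and 3.3 kcal/mol for the 4-chlorophenyl member, so that the 3-furyl member lies 3.3 kcal/mol lower.

The 3-furyl member has a reaction energy of 0.3 kcal/mol at B3LYP-D3(BJ)/def2-TZVP, the 4-chlorophenyl member one of 2.9 kcal/mol, so that the 3-furyl member lies 2.6 kcal/mol lower.

The difference, the 4-chlorophenyl member's reaction energy less the 3-furyl member's, is what a formal exchange would cost or give: the 4-chlorophenyl member's reaction forwards together with the 3-furyl member's backwards.

From B3LYP-D3(BJ)/def2-SVP to B3LYP-D3(BJ)/def2-TZVP, +0.3 kcal/mol is the shift of the 3-furyl member's reaction energy and -0.4 kcal/mol that of the 4-chlorophenyl member's; that takes the difference from +3.3 kcal/mol to +2.6 kcal/mol: a change of 0.7 kcal/mol.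

Within the class (447 counted pairs from 391 reactions), a reaction energy shifts by 0.1 kcal/mol in the median, a difference by 0.1 kcal/mol (sizes only); eight in ten differences change by 0.3 kcal/mol at most; ranking is possible at B3LYP-D3(BJ)/def2-SVP for 162 pairs: at B3LYP-D3(BJ)/def2-TZVP the ranking comes out the same in 153, opposite in none, too close to call in 9; this pair was itself counted for the class.

On a further pair from this class, no correction is applied: the difference at B3LYP-D3(BJ)/def2-SVP is taken over at B3LYP-D3(BJ)/def2-TZVP, and eight times out of ten that misses by 0.3 kcal/mol or less; of the 162 ranked pairs the ranking survives in 153; single reaction energies are shifted no more than differences in this class: 0.1 kcal/mol against 0.1 kcal/mol in the median; the 0.3 kcal/mol reflects how the differences scatter, not how accurate either level is.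

Held against that rule, this pair's difference changes by 0.7 kcal/mol, outside the rule's 0.3 kcal/mol; the ranking is the same both times: the 3-furyl member lies lower at B3LYP-D3(BJ)/def2-SVP and at B3LYP-D3(BJ)/def2-TZVP.

How often such an estimate holds was counted on some computed cases of the class; for further cases it may hold less often.

For steps of this kind the more reliable ωB97M-V/def2-TZVP puts the reaction energy about 6 kcal/mol lower than B3LYP-D3(BJ)/def2-TZVP does, which would make it about -6 kcal/mol for the 3-furyl member and about -3 kcal/mol for the 4-chlorophenyl member. In electronic energy each step is therefore downhill, not uphill.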